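Student: How high is the climb in `CC(C)CC[S:2]C.N#C[CH2:5][Br:6]>>CC(C)CC[S@+:2](C)[CH2:5]C#N.[Br-:6]`, and what does the saddle point look like?

That is a good pair of questions, and we can take them slowly, starting from the drawing. On seeing the two structures the forecaster thought that the sulfur would attack C5 and push out the bromine. Let us put names to what is drawn.

As drawn, from left to right, this step is a bimolecular alkylation of a sulfide by an alkyl halide to a sulfonium salt.

Partner A is `C[S:2]CCC(C)C`, which bears S2, and partner B is `N#C[CH2:5][Br:6]`, which bears C5 and Br6. S2 carries a methyl group and a branched alkyl chain. C5 carries the cyano group and Br6. The bond that forms is S2-C5, and the bond that breaks is C5-Br6. Both partners are drawn neutral, while the products are a sulfonium cation and a bromide anion.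

Now follow the forecaster a little further. The forecaster thought that the branched chain of partner A should stand clear of the approach. The forecaster reasoned that the cyano group should activate C5, and that bromide should leave readily. The forecaster judged the barrier from three features: a neutral sulfur, an activated primary carbon and a good leaving group. The forecaster expected the carbon-bromine bond to be stretched appreciably at the transition state, while the sulfur-carbon bond should still be clearly longer than in the product. The forecaster concluded that these two extensions would balance and that the transition state would be central.

Now to the calculation, one question at a time. Take the bond that breaks: the calculation has C5-Br6 at 1.98 Å at the reactant end of the path and C5-Br6 at 2.50 Å at the transition state. The forecast of 2.45 Å for C5-Br6 came out 0.05 Å too short, which counts as a hit.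

For the bond that forms, the optimised structure has S2-C5 at 1.83 Å at the product end of the path and S2-C5 at 2.48 Å at the transition state. The forecast of 2.35 Å for S2-C5 came out 0.13 Å too short, which counts as a hit.

How far has each bond come? Lengths alone leave that open, and bond orders give us a yardstick. By bond order is meant the Wiberg bond order in the IAO basis, by charge the IAO charge, at B3LYP-D3(BJ)/ma-def2-SVP (with p functions on hydrogen). At the saddle point the calculation finds an S2-C5 bond order of 0.38 at the transition state and a C5-Br6 bond order of 0.44. S2-C5 has covered 40% of the way to its product bond order, and C5-Br6 has covered 55% of the way to its product bond order. On average the two forming and breaking bonds stand at 47% of their change in bond order, with a synchronicity of 0.84 at the transition state. The path has a single stage. On the place of the saddle point along that path, the blind forecast that the transition state would be central holds: the saddle point is central.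

That brings us to the energies you asked about. Energies are given in free energy (low modes after Grimme, 1 M) at ωB97M-V/def2-TZVP//B3LYP-D3(BJ)/ma-def2-SVP (with p functions on hydrogen) in a conductor-like polarizable continuum model of acetonitrile, unless something else is named, and a barrier is counted from the complex of the two partners; the geometries were optimised in that medium too.

What does it take to bend each partner into its saddle-point shape? The electronic distortion energy of partner A at B3LYP-D3(BJ)/ma-def2-SVP (with p functions on hydrogen) in a conductor-like polarizable continuum model of acetonitrile, 1.3 kcal/mol, is smaller than that of partner B, 24.5 kcal/mol. Set against that cost is an electronic interaction energy of -17.3 kcal/mol between the two distorted partners at the transition state at B3LYP-D3(BJ)/ma-def2-SVP (with p functions on hydrogen) in a conductor-like polarizable continuum model of acetonitrile. The 1.3 kcal/mol of electronic energy to distort partner A, the 24.5 kcal/mol of electronic energy to distort partner B and the electronic interaction energy of -17.3 kcal/mol between them add up to the barrier of 8.5 kcal/mol in electronic energy above the separated molecules at B3LYP-D3(BJ)/ma-def2-SVP (with p functions on hydrogen) in a conductor-like polarizable continuum model of acetonitrile.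

Comparing the two ends of the path, the calculation has a -7.2 kcal/mol reaction energy in free energy (low modes after Grimme, 1 M) between the minima at the two ends of the path at ωB97M-V/def2-TZVP//B3LYP-D3(BJ)/ma-def2-SVP (with p functions on hydrogen) in a conductor-like polarizable continuum model of acetonitrile.

And so to your first question, the climb itself, for which the computed answer is a barrier in free energy (low modes after Grimme, 1 M) above the complex of the two partners at ωB97M-V/def2-TZVP//B3LYP-D3(BJ)/ma-def2-SVP (with p functions on hydrogen) in a conductor-like polarizable continuum model of acetonitrile that comes to 21.1 kcal/mol. The blind forecast of 18.0 kcal/mol for the barrier in free energy (low modes after Grimme, 1 M) above the complex of the two partners at ωB97M-V/def2-TZVP//B3LYP-D3(BJ)/ma-def2-SVP (with p functions on hydrogen) in a conductor-like polarizable continuum model of acetonitrile came out 3.1 kcal/mol too low.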